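What could the forecaster see? The two drawn structures, the list of bonds that change, and the question. No energy, no length, no bond order. I start from the same place.

The reactant is `COC(OC)/[CH:8]=[CH:5]/[CH2:9][O:6][C:3]#[N:7]`. The product is `COC(OC)[C@@H:8]([CH:5]=[CH2:9])[N:7]=[C:3]=[O:6]`. I walk along the chain. N7 is joined to C3 by a triple bond. C3 hangs on O6. O6 sits on the methylene carbon C9. C9 is joined to C5. C5 is joined to C8 by a double bond. C8 carries the carbon with the two methoxy groups. I count the reacting atoms: N7, C3, O6, C9, C5, C8. Six of them, so a ring of six atoms at the transition state.

Now the bonds. N7-C8 forms. O6-C9 breaks. C3-O6 rises to a double bond. C9-C5 rises to a double bond. N7-C3 drops to a double bond. C5-C8 drops to a single bond. The nitrogen end swings round to the other end of the allyl unit, and the oxygen lets go. I commit to that as the outline.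

What did the forecaster make of it? The forecaster pictured one cyclic rearrangement through that ring. It reasoned that the product group should be much more stable than the starting group, so the step should release energy. The forecaster thought the group on C8 would get in the way of N7 only slightly, and that it would push the barrier up only slightly. It reasoned that O6 should leave easily. A low barrier was therefore expected, one that would allow reaction near room temperature. On geometry, the forecaster expected the breaking bond to be clearly stretched at the saddle point. The forming bond was expected to be somewhat longer than the breaking one and only partly made. For the place of the saddle point along the path, the forecaster wavered toward the reactant side, but the guess was central.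

Now the calculation, one item at a time. I take geometry before energy. I begin with the oxygen. The optimised reactant has an O6-C9 distance of 1.47 Å at the reactant end of the path. At the saddle point I find an O6-C9 distance of 2.04 Å at the transition state. On this length, the forecast of 1.97 Å for O6-C9 was 0.07 Å too short, which counts as a hit.

Next the nitrogen. The same structure shows an N7-C8 distance of 2.41 Å. The forecast of 2.15 Å for N7-C8 was 0.26 Å too short. For scale, the finished bond shows an N7-C8 distance of 1.45 Å at the product end of the path.

Lengths are one view. Bond orders are another, and I need a convention for them: charges are IAO charges and bond orders are Wiberg bond orders in the IAO basis, at B3LYP-D3(BJ)/def2-SVP. The bond being made has an N7-C8 bond order of 0.18 at the transition state, and the bond being given up has an O6-C9 bond order of 0.34. Counted as progress, O6-C9 stands at 60% of its change in bond order. By the same count, N7-C8 stands at 19% of its change in bond order. The four bonds that only shift their order come next. I read a C3-O6 bond order of 1.52 and an N7-C3 bond order of 2.38. On the allyl side there are a C9-C5 bond order of 1.42 and a C5-C8 bond order of 1.53.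

How far along is the whole thing? In the computed bond orders, the two forming and breaking bonds have made 40% of their change in bond order on average. As to where the saddle point lies, the blind forecast that the transition state would be central does not hold: this is an early transition state.

A look at charge, atom by atom, reactant against saddle point. Nitrogen carries -0.32 e on N7 at the reactant end of the path and then -0.41 e on N7 at the transition state. Oxygen carries -0.29 e on O6 at the reactant end of the path and then -0.38 e on O6 at the transition state.

Now energy. I fix the convention once: energies are given in electronic energy at ωB97M-V/def2-TZVP//B3LYP-D3(BJ)/def2-SVP in the gas phase, unless something else is named, and a barrier is counted from the minimum at the reactant end of the path. What lies at the far end of the path? The step has a reaction energy in electronic energy between the minima at the two ends of the path at ωB97M-V/def2-TZVP//B3LYP-D3(BJ)/def2-SVP in the gas phase that comes to -26.4 kcal/mol. Does a surrounding medium matter for the climb? For the polar case, going from the gas phase to the SMD (solvation model based on density) continuum model of acetonitrile at B3LYP-D3(BJ)/def2-SVP, in electronic energy, moves the barrier, counted from the reactant at its lowest located minimum, by 0.6 kcal/mol, which counts as about the same. For the other case, going from the gas phase to the SMD (solvation model based on density) continuum model of toluene at B3LYP-D3(BJ)/def2-SVP, in electronic energy, moves the barrier, counted from the reactant at its lowest located minimum, by 0.3 kcal/mol, which counts as about the same.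

Then the height itself. How much hangs on the functional? One of them yields a 14.2 kcal/mol barrier in electronic energy above the minimum at the reactant end of the path at B3LYP-D3(BJ)/def2-SVP in the gas phase. Another yields a 22.7 kcal/mol barrier in electronic energy above the minimum at the reactant end of the path at M06-2X/6-31G(d)//B3LYP-D3(BJ)/def2-SVP in the gas phase. The reference method returns an 18.8 kcal/mol barrier in electronic energy above the minimum at the reactant end of the path at ωB97M-V/def2-TZVP//B3LYP-D3(BJ)/def2-SVP in the gas phase. Against that number, the blind forecast of 23.0 kcal/mol for the barrier in electronic energy above the minimum at the reactant end of the path at ωB97M-V/def2-TZVP//B3LYP-D3(BJ)/def2-SVP in the gas phase was 4.2 kcal/mol too high.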